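Look at the two molecules on the board: `CCO[C:7](=[O:5])[CH2:1][Si:6](C)(C)C` and `C[Si:6](C)(C)[CH2:1][C:7](=[O:5])C1CC1`. In both, silicon Si6 with its three methyl groups sits on the methylene carbon C1, C1 is joined to C7, and C7 carries the carbonyl oxygen O5. What happens in the step? You can write it down from the drawings alone: silicon moves from carbon to oxygen. Si6-O5 forms, Si6-C1 breaks, C1-C7 rises to a double bond and C7-O5 drops to a single bond. What differs between the two molecules? Only the group on C7: ethoxy in one member, cyclopropyl in the other. Where does that put the change? Directly on a reacting atom, with C1 and O5 each one bond away from it.

What would you expect from the structures alone? The forecaster pictured the same event in both members, with silicon briefly bound to both C1 and O5. In the forecaster's view the ethoxy oxygen would delocalize its lone pair into the carbonyl and leave O5 a weaker donor to silicon, but that link is mistaken, since such delocalization in itself makes O5 more electron-rich. The forecaster reasoned that this same lone pair would compete with the charge building on C1. The cyclopropyl group was thought to leave O5 a normal ketone oxygen and to compete with nothing of the kind. The forecaster expected the cyclopropyl member to have the lower barrier and put a figure on the gap.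

Barriers are counted from the reactant at its lowest located minimum; unless something else is named they are given in electronic energy, in the gas phase, at ωB97M-V/def2-TZVP//B3LYP-D3(BJ)/def2-SVP. On the ranking of the two members: the blind forecast that the cyclopropyl member would have the lower barrier holds: the barrier in electronic energy above the reactant at its lowest located minimum at ωB97M-V/def2-TZVP//B3LYP-D3(BJ)/def2-SVP in the gas phase for the cyclopropyl member, 30.6 kcal/mol, is lower than that for the ethoxy member, 36.3 kcal/mol. The blind forecast of 4.0 kcal/mol for the gap by which the cyclopropyl member would lie below the other, both barriers taken in electronic energy above the reactant at its lowest located minimum at ωB97M-V/def2-TZVP//B3LYP-D3(BJ)/def2-SVP in the gas phase, came out 1.7 kcal/mol too small, which counts as a hit. Side by side, the barrier in electronic energy above the reactant at its lowest located minimum at ωB97M-V/def2-TZVP//B3LYP-D3(BJ)/def2-SVP in the gas phase of the ethoxy member lies 5.7 kcal/mol above that of the cyclopropyl member.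

Now open up the two transition states. The bond orders are of Wiberg's kind, in the IAO basis, at B3LYP-D3(BJ)/def2-SVP. On the carbon side, Si6-C1 at the transition state of the cyclopropyl member, 2.30 Å, is shorter than that bond at the transition state of the ethoxy member, 2.34 Å. What about both silicon contacts at once? The optimised structures show Si6-O5 at 1.96 Å and Si6-C1 at 2.34 Å at the transition state of the ethoxy member and Si6-O5 at 1.97 Å and Si6-C1 at 2.30 Å at the transition state of the cyclopropyl member. The two members are about the same in the Si6-O5 distance, the mean share of their change in bond order that the two forming and breaking bonds have made and the synchronicity, all at the transition state. How do the two silicon bonds stand against each other in the cyclopropyl member? Si6-C1 and Si6-O5 are about equally far along at the transition state of the cyclopropyl member. And where on the path do the saddle points stand? The transition state is central in both members.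

Where does the step end? The reaction energy in electronic energy between the separate, relaxed molecules of the two sides at ωB97M-V/def2-TZVP//B3LYP-D3(BJ)/def2-SVP in the gas phase for the ethoxy member, 3.0 kcal/mol, is higher than that for the cyclopropyl member, -7.4 kcal/mol. And what do the barriers look like with the method that built the geometries? The barrier in electronic energy above the reactant at its lowest located minimum at B3LYP-D3(BJ)/def2-SVP in the gas phase for the cyclopropyl member, 34.1 kcal/mol, is lower than that for the ethoxy member, 40.0 kcal/mol.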